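As drawn in `C[CH:4]=[C:8]=O.C[Si](C)(C)CC[CH:5]=[O:1]>>C[Si](C)(C)CC[C@@H:5]1[C@H:4](C)[C:8](=O)[O:1]1`, a methyl group and one hydrogen sit on C4 of the ketene, while one hydrogen and a methylene group sit on C5 of the aldehyde. The step drawn here, read from left to right, is a [2+2] cycloaddition of a ketene with a carbonyl compound to a beta-lactone.

The ketene `C[CH:4]=[C:8]=O` has C4 doubly bonded to C8, and C8 doubly bonded in turn to a terminal oxygen. C8 carries no hydrogen, and its only carbon neighbour is C4. The aldehyde `C[Si](C)(C)CC[CH:5]=[O:1]` has C5 doubly bonded to O1. The methylene group on C5 is joined to a second methylene group, and that one is bonded to the silicon of a trimethylsilyl group, which places the silicon three bonds from C5. Neither reactant holds a ring or a formal charge.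

Two bonds form between the two molecules. C4-C5 forms between the methyl-bearing ketene carbon and the aldehyde carbon, and C8-O1 forms between the central ketene carbon and the aldehyde oxygen. C4-C8 drops to a single bond, and C5-O1 drops to a single bond.

The product `C[Si](C)(C)CC[C@@H:5]1[C@H:4](C)[C:8](=O)[O:1]1` holds a new four-membered ring of C4, C5, O1 and C8. In it, C8 bears a doubly bonded oxygen outside the ring, C4 bears the methyl group and one hydrogen, and C5 bears one hydrogen and the chain that ends in silicon. C4 and C5 are stereocentres, and the product is drawn as one stereoisomer with both configurations defined.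

Electronic energies in the gas phase, barriers from the separated molecules; both levels on geometries from B3LYP-D3(BJ)/def2-SVP. -5.8 kcal/mol: by so much this step's barrier moves from B3LYP/def2-SVP, 24.2 kcal/mol, to B3LYP-D3(BJ)/def2-SVP, 18.4 kcal/mol. The 357 steps of its class computed alike show -5.8 kcal/mol in the median for that change, eight of ten between -7.6 kcal/mol and -4.4 kcal/mol: this step lies inside that span. The barrier at B3LYP/def2-SVP with the class's median added came within 1.8 kcal/mol of the barrier at B3LYP-D3(BJ)/def2-SVP in eight of ten or more of these steps: allow for as much on a next step of the class. On this step itself 24.2 kcal/mol with the median added gives 18.4 kcal/mol, 0.0 kcal/mol from the 18.4 kcal/mol at B3LYP-D3(BJ)/def2-SVP: within that allowance.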